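The question is how high the barrier of the step `Br[c:8]1[cH:2][cH:9]o[cH:4]1.c1coc([CH:6]=[O:5])n1>>Br[C:8]1=[CH:2][C@H:9]2O[C@@H:4]1[O:5][C@@H:6]2c1ncco1` stands, and how that number changes with the kind of energy and the level.

C4 and C9 are the two furan carbons bonded to the ring oxygen. C8, next to C4, carries the bromine, and C2, next to C9, carries hydrogen. C6 is the aldehyde carbon: it is bonded to O5 and to the oxazole carbon that lies between the ring oxygen and the ring nitrogen. The step drawn here, read from left to right, is a hetero-Diels-Alder reaction of a diene with a heterodienophile. C9-C6 and C4-O5 are the new bonds. C2-C8 rises to a double bond, while C9-C2, C8-C4 and C6-O5 each drop to a single bond. The transition state is exo, with a ring of six reacting atoms.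

From the structures one would expect a reluctant diene, with the furan ring giving up its stabilisation at the saddle point. The forecaster reasoned that the carbonyl group is a poor two-atom partner because its pi bond is strong. It reasoned that the bromine on C8 should slightly reduce the reactivity of the diene, and that the oxazole ring should make C6 more electrophilic. For the reaction energy, the forecaster reasoned that two new sigma bonds must pay for the carbonyl pi bond, the stabilisation of the furan ring and the conjugation of the aldehyde with the oxazole ring. The forecaster concluded that this trade would leave the product side above the reactants.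

What follows is electronic energy at ωB97M-V/def2-TZVP on geometries from B3LYP-D3(BJ)/def2-SVP in the gas phase, with each barrier counted from the separated molecules, wherever nothing else is named. The calculation finds a barrier of 22.5 kcal/mol above the separated molecules, in electronic energy at ωB97M-V/def2-TZVP//B3LYP-D3(BJ)/def2-SVP in the gas phase. The blind forecast of 29.0 kcal/mol for the barrier in electronic energy above the separated molecules at ωB97M-V/def2-TZVP//B3LYP-D3(BJ)/def2-SVP in the gas phase came out 6.5 kcal/mol too high.

The kinds of energy come next. Zero-point energy comes in with a barrier of 23.9 kcal/mol above the separated molecules, in electronic energy with zero-point energy at ωB97M-V/def2-TZVP//B3LYP-D3(BJ)/def2-SVP in the gas phase. The enthalpy of activation is the enthalpy of the saddle point minus that of the separated molecules. This kind of energy brings a barrier of 23.3 kcal/mol above the separated molecules, in enthalpy at ωB97M-V/def2-TZVP//B3LYP-D3(BJ)/def2-SVP in the gas phase. Free energy then brings a barrier of 36.8 kcal/mol above the separated molecules, in free energy (harmonic, 1 atm) at ωB97M-V/def2-TZVP//B3LYP-D3(BJ)/def2-SVP in the gas phase. The treatment of the low modes appears in a barrier of 37.8 kcal/mol above the separated molecules, in free energy (low modes after Grimme, 1 atm) at ωB97M-V/def2-TZVP//B3LYP-D3(BJ)/def2-SVP in the gas phase. The standard state enters with a barrier of 34.9 kcal/mol above the separated molecules, in free energy (harmonic, 1 M) at ωB97M-V/def2-TZVP//B3LYP-D3(BJ)/def2-SVP in the gas phase and a barrier of 35.9 kcal/mol above the separated molecules, in free energy (low modes after Grimme, 1 M) at ωB97M-V/def2-TZVP//B3LYP-D3(BJ)/def2-SVP in the gas phase.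

Turning to the level of theory, keeping the structures of the saddle point and of the minima on both sides as B3LYP-D3(BJ)/def2-SVP gave them, the barrier in electronic energy above the separated molecules in the gas phase is 22.6 kcal/mol at B3LYP-D3(BJ)/def2-SVP, 25.6 kcal/mol at B3LYP-D3(BJ)/def2-TZVP, 20.2 kcal/mol at PBE0-D3(BJ)/def2-TZVP, 26.0 kcal/mol at ωB97X-D/def2-TZVP and 22.5 kcal/mol at ωB97M-V/def2-TZVP. Set against the level of the geometries, in electronic energy in the gas phase, the change from B3LYP-D3(BJ)/def2-SVP to B3LYP-D3(BJ)/def2-TZVP//B3LYP-D3(BJ)/def2-SVP raises the barrier, counted from the separated molecules, by 3.0 kcal/mol. In the same comparison, in electronic energy in the gas phase, the change from B3LYP-D3(BJ)/def2-SVP to PBE0-D3(BJ)/def2-TZVP//B3LYP-D3(BJ)/def2-SVP lowers the barrier, counted from the separated molecules, by 2.4 kcal/mol. Last in this comparison, in electronic energy in the gas phase, the change from B3LYP-D3(BJ)/def2-SVP to ωB97X-D/def2-TZVP//B3LYP-D3(BJ)/def2-SVP raises the barrier, counted from the separated molecules, by 3.4 kcal/mol.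

The step leads to the product `BrC1=C[C@H]2O[C@@H]1O[C@@H]2c1ncco1`. The path ends with a reaction energy of 4.7 kcal/mol between the minima at the two ends of the path, in electronic energy at ωB97M-V/def2-TZVP//B3LYP-D3(BJ)/def2-SVP in the gas phase. The geometries' own level yields a reaction energy of 11.9 kcal/mol between the minima at the two ends of the path, in electronic energy at B3LYP-D3(BJ)/def2-SVP in the gas phase. A second count gives a reaction energy of -0.4 kcal/mol between the separate, relaxed molecules of the two sides, in electronic energy at ωB97M-V/def2-TZVP//B3LYP-D3(BJ)/def2-SVP in the gas phase. The blind forecast of 4.0 kcal/mol for the reaction energy in electronic energy between the separate, relaxed molecules of the two sides at ωB97M-V/def2-TZVP//B3LYP-D3(BJ)/def2-SVP in the gas phase came out 4.4 kcal/mol too high.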